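`CC[C:7]1=[C:6]([NH2:2])[CH2:9]1`

Both starting materials are cyclopropenes, three-membered rings made of C6, C7 and C9. C6 and C7 share the ring double bond, the amino nitrogen N2 sits on C6, and C9 is the methylene corner. The one thing that differs is the group on C7: an ethyl group in `CCC1=C(N)C1`, an acetyl group in `CC(=O)C1=C(N)C1`. In the reaction, written for the ethyl case as `CC[C:7]1=[C:6]([NH2:2])[CH2:9]1>>CC[C:7]([C-:6]=[NH2+:2])=[CH2:9]`, C9-C6 breaks and the ring opens. C7 keeps all its neighbours. It stands directly next to both ends of the breaking bond, and the varied group hangs on it.

The forecaster reasoned that negative charge would collect on C6 as the ring opens. It reasoned that the carbonyl of the acetyl group could take up part of that charge through C7 (a mistake, as a charge on C6 cannot delocalise into a group on the middle carbon of the opened allyl unit), and that this supposed help should count for the transition state above all. The ethyl group was expected to offer nothing of the kind. The forecaster therefore expected the acetyl member to have the lower barrier, and it expected a clear gap between the two barriers.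

A word on conventions before any energy: barriers are counted from the minimum at the reactant end of the path; unless something else is named they are given in electronic energy, in the gas phase, at ωB97M-V/def2-TZVP//B3LYP-D3(BJ)/def2-SVP. On which member comes out below the other, the blind forecast that the acetyl member would have the lower barrier does not hold: the barrier in electronic energy above the minimum at the reactant end of the path at ωB97M-V/def2-TZVP//B3LYP-D3(BJ)/def2-SVP in the gas phase for the ethyl member, 37.3 kcal/mol, is lower than that for the acetyl member, 39.8 kcal/mol. For the size of the difference, the blind forecast of 5.0 kcal/mol for the gap by which the acetyl member would lie below the other, both barriers taken in electronic energy above the minimum at the reactant end of the path at ωB97M-V/def2-TZVP//B3LYP-D3(BJ)/def2-SVP in the gas phase, came out 7.5 kcal/mol too large. Read from one member to the other, the barrier in electronic energy above the minimum at the reactant end of the path at ωB97M-V/def2-TZVP//B3LYP-D3(BJ)/def2-SVP in the gas phase of the ethyl member lies 2.5 kcal/mol below that of the acetyl member.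

Now to the two transition states. The bond to ask about at once is the one that opens the ring, and in the optimised structures C9-C6 at the transition state of the acetyl member, 2.03 Å, and that bond at the transition state of the ethyl member, 2.03 Å, are about the same. As to the place of each saddle point along its path, the transition state of the ethyl member is central, while the transition state of the acetyl member is early. Where each step ends is the next question, and the computed end points say that the reaction energy in electronic energy between the minima at the two ends of the path at ωB97M-V/def2-TZVP//B3LYP-D3(BJ)/def2-SVP in the gas phase for the acetyl member, 5.8 kcal/mol, is higher than that for the ethyl member, 2.1 kcal/mol.

That leaves the charges on the atoms at the two ends of the breaking bond; charges are IAO charges and bond orders are Wiberg bond orders in the IAO basis, at B3LYP-D3(BJ)/def2-SVP. At the carbon that carries the nitrogen, the calculation finds C6 with a charge of 0.00 e at the transition state of the ethyl member and C6 with a charge of 0.02 e at the transition state of the acetyl member. At the methylene corner, the charge on C9 at the transition state of the ethyl member, -0.36 e, is more negative than that at the transition state of the acetyl member, -0.27 e. Which of these charges goes with the barrier in this pair?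

In this pair the lower barrier in electronic energy above the minimum at the reactant end of the path at ωB97M-V/def2-TZVP//B3LYP-D3(BJ)/def2-SVP in the gas phase goes with the more negative charge on C9 at the transition state.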